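`CCC(=O)[C:6]1=[CH:4][CH2:7][S:8](=O)(=O)[C@H:5]1C`

S8 carries two oxygens, C5 beside it carries a methyl group, and C6 next to C5 carries a propanoyl group: `CCC(=O)[C:6]1=[CH:4][CH2:7][S:8](=O)(=O)[C@H:5]1C>>CCC(=O)/[C:6]([CH:4]=[CH2:7])=[CH:5]/C.O=[S:8]=O`. As drawn, from left to right, this step is a cheletropic loss of sulfur dioxide from a 3-sulfolene to a diene.

What are the molecules on each side? The left side is one molecule, a five-membered ring of four carbons and one sulfur, with one carbon-carbon double bond in the ring and a ketone in the side chain. The right side is two molecules: `C=C/C(=C\C)C(=O)CC`, an open-chain ketone that carries the diene, and `O=S=O`, sulfur dioxide.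

Which bonds are gone, and which are new? C7-S8 and C5-S8 break, and S8 leaves with both its oxygens. No pair of atoms that stands apart on the left is bonded on the right. Among the carbons, C7-C4 rises to a double bond, C6-C5 rises to a double bond, and C4-C6 drops to a single bond.

What stands at the two carbons that were bonded to S8? C7 is a methylene with two hydrogens, and on the right it is a terminal carbon of the diene. C5 holds one hydrogen beside its methyl group and is a stereocentre on the left; on the right it is a doubly bonded carbon and the stereocentre is gone. The diene chain runs C7, C4, C6, C5, with one hydrogen on C4 and the propanoyl group on the inner carbon C6.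

A reaction energy is the difference between the separate, relaxed molecules of the two sides; both levels are run on one set of geometries, from B3LYP-D3(BJ)/def2-SVP; the energies are electronic, in the gas phase. For this step the calculation gives a reaction energy of 20.4 kcal/mol at M06-2X/def2-TZVP and of 20.8 kcal/mol at ωB97M-V/def2-TZVP: the reaction energy shifts by +0.4 kcal/mol. Among the 493 steps counted for this class, shifts run from +0.4 kcal/mol to +1.5 kcal/mol in eight cases of ten, with a median of +0.8 kcal/mol; among those counted, this step lies at the lower end of that span. For a further step in this class, the estimate of the reaction energy at ωB97M-V/def2-TZVP is the value at M06-2X/def2-TZVP plus 0.8 kcal/mol; 0.7 kcal/mol is the margin, as far as that span reaches from the median; what the margin covers is the shift's spread among the counted steps, not the error of either level. Worked on this step, 20.4 kcal/mol plus 0.8 kcal/mol makes 21.2 kcal/mol, against 20.8 kcal/mol at ωB97M-V/def2-TZVP, a gap of 0.4 kcal/mol, inside the margin.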